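Drawn as `C[C:7]1(C)[CH:4]=[C:3](C(F)(F)F)[CH:8]=[CH:1][S:5]1>>C[C:7](C)=[CH:4]/[C:3](C(F)(F)F)=[CH:8]\[CH:1]=[S:5]`, the step has one bond to break, S5-C7, and none to form. Around the ring the drawn orders change as well: S5-C1 rises to a double bond, C7-C4 rises to a double bond and C3-C8 rises to a double bond, while C4-C3 drops to a single bond and C8-C1 drops to a single bond. The reactant is a ring of six atoms: the sulfur S5, the saturated carbon C7 with its two methyl groups, then C4, C3 with the trifluoromethyl group, C8 and C1. The product holds the same atoms in an open chain, with the two methyl groups on C7 at one end and S5 on C1 at the other. As drawn, from left to right, this step is a six-electron ring opening of a 2H-thiopyran, in which the bond from sulfur to the saturated ring carbon breaks, to an open-chain thiocarbonyl compound with a cis middle double bond.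

The saddle point between these structures and the minima on both sides were optimised at B3LYP-D3(BJ)/def2-SVP, the geometry's own level. Every other level here is a single point on those geometries. How high does the saddle point stand above the reactant? How far does that figure differ from one level to the next? What is the reaction energy at each level? For what comes next, barriers are counted from the reactant at its lowest located minimum; unless something else is named they are given in electronic energy, in the gas phase, at B3LYP-D3(BJ)/def2-SVP.

The shifts come before the barriers themselves. Take a change of basis set alone: from B3LYP-D3(BJ)/def2-SVP to B3LYP-D3(BJ)/def2-TZVP//B3LYP-D3(BJ)/def2-SVP the barrier, counted from the reactant at its lowest located minimum, moves by 0.7 kcal/mol, which counts as about the same; both barriers are in electronic energy in the gas phase. Now the basis set stays and the functional changes: from B3LYP-D3(BJ)/def2-SVP to PBE0-D3(BJ)/def2-SVP//B3LYP-D3(BJ)/def2-SVP the barrier, counted from the reactant at its lowest located minimum, rises by 4.1 kcal/mol; both barriers are in electronic energy in the gas phase. Two levels remain, each differing from the geometry's own in functional and basis set alike. For the one, from B3LYP-D3(BJ)/def2-SVP to M06-2X/6-311+G(d,p)//B3LYP-D3(BJ)/def2-SVP the barrier, counted from the reactant at its lowest located minimum, rises by 6.3 kcal/mol; both barriers are in electronic energy in the gas phase. For the other, from B3LYP-D3(BJ)/def2-SVP to ωB97X-D/6-311+G(d,p)//B3LYP-D3(BJ)/def2-SVP the barrier, counted from the reactant at its lowest located minimum, rises by 6.1 kcal/mol; both barriers are in electronic energy in the gas phase.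

Now the barriers, in the same sequence of levels. The starting point is a barrier of 24.2 kcal/mol at B3LYP-D3(BJ)/def2-SVP in the gas phase, in electronic energy, above the reactant at its lowest located minimum. Next in the sequence stands a barrier of 24.9 kcal/mol at B3LYP-D3(BJ)/def2-TZVP//B3LYP-D3(BJ)/def2-SVP in the gas phase, in electronic energy, above the reactant at its lowest located minimum. The calculation then returns a barrier of 28.3 kcal/mol at PBE0-D3(BJ)/def2-SVP//B3LYP-D3(BJ)/def2-SVP in the gas phase, in electronic energy, above the reactant at its lowest located minimum. After it comes a barrier of 30.5 kcal/mol at M06-2X/6-311+G(d,p)//B3LYP-D3(BJ)/def2-SVP in the gas phase, in electronic energy, above the reactant at its lowest located minimum. The sequence ends with a barrier of 30.3 kcal/mol at ωB97X-D/6-311+G(d,p)//B3LYP-D3(BJ)/def2-SVP in the gas phase, in electronic energy, above the reactant at its lowest located minimum.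

The same five levels serve for the other end of the path, the open-chain product. The step carries a 16.1 kcal/mol reaction energy at B3LYP-D3(BJ)/def2-SVP in the gas phase, in electronic energy, between the reactant and the product, each at its lowest located minimum. Beside it stands a 15.6 kcal/mol reaction energy at B3LYP-D3(BJ)/def2-TZVP//B3LYP-D3(BJ)/def2-SVP in the gas phase, in electronic energy, between the reactant and the product, each at its lowest located minimum. Then comes a 20.9 kcal/mol reaction energy at PBE0-D3(BJ)/def2-SVP//B3LYP-D3(BJ)/def2-SVP in the gas phase, in electronic energy, between the reactant and the product, each at its lowest located minimum. Next stands an 18.5 kcal/mol reaction energy at M06-2X/6-311+G(d,p)//B3LYP-D3(BJ)/def2-SVP in the gas phase, in electronic energy, between the reactant and the product, each at its lowest located minimum. The last of the five is a 17.4 kcal/mol reaction energy at ωB97X-D/6-311+G(d,p)//B3LYP-D3(BJ)/def2-SVP in the gas phase, in electronic energy, between the reactant and the product, each at its lowest located minimum.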